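Bonds to make and break, by atom label, all read off this step: `Br[C:6]#[N+:1][O-:5].CC(C)(C)/[CH:4]=[CH:7]/[N+](=O)[O-]>>CC(C)(C)[C@@H:4]1[C:6](Br)=[N:1][O:5][C@H:7]1[N+](=O)[O-]`. The step drawn here, read from left to right, is a 1,3-dipolar cycloaddition of a nitrile oxide to an alkene.

C6-C4 and O5-C7 are the two bonds to make, and nothing has to break outright. C4-C7 drops to a single bond: it is the double bond of the alkene and a ring bond in the product. C6-N1 is drawn triple in the dipole and double in the product. O5-N1 is drawn single on both sides, so I give it no word of change here.

The dipole is bromonitrile oxide, an unbranched chain of bromine, C6, N1 and O5. Bromine is the one substituent on C6, N1 has a formal plus charge, and the terminal O5 has a formal minus charge. In the alkene, C4 bears a tert-butyl group and one hydrogen, while C7 bears a nitro group and one hydrogen. These two groups are drawn trans across C4-C7.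

The pairing is set by the drawn product: C6, the carbon end of the dipole, bonds to the tert-butyl carbon C4, and O5, the oxygen end, bonds to the nitro carbon C7. At the saddle point the reacting atoms C6, N1, O5, C7 and C4 form a ring of five atoms.

New in the product is a five-membered isoxazoline ring. In it, C6 bears bromine and has its double bond to N1, O5 links N1 to C7, and the formal charges on N1 and O5 are gone. C4 still bears the tert-butyl group, C7 still bears the nitro group, and both carbons are drawn as stereocentres.

Counted from the separated molecules; in this class two molecules meet at the saddle point; all at B3LYP-D3(BJ)/def2-SVP in the gas phase, the geometries and harmonic frequencies too. The energy that vibrations keep at absolute zero, the zero-point energy, differs between starting point and saddle point: that difference is added. A correction of +0.7 kcal/mol leads from 6.4 kcal/mol in electronic energy to 7.1 kcal/mol with zero-point energy. Over 1,460 counted reactions of the class: a median of +0.8 kcal/mol, +0.2 kcal/mol to +1.2 kcal/mol for four in five. A margin of 0.6 kcal/mol around the electronic barrier plus 0.8 kcal/mol took in at least four in five of these reactions: keep it for a further reaction. For this reaction the sum is 7.2 kcal/mol, the computed barrier 7.1 kcal/mol: a gap of 0.1 kcal/mol, inside the margin.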